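How far along its path does the saddle point of this step lie, and where does that put the step among the steps of its class?

The reactant and both products are these: `O=[C:8]1[CH2:2][CH:1]=[C:4](c2ccccc2F)[CH2:3][O:9]1>>O=[C:8]=[O:9].Fc1ccccc1[C:4]([CH:1]=[CH2:2])=[CH2:3]`. The step drawn here, read from left to right, is a retro-hetero-Diels-Alder loss of carbon dioxide from a 3,6-dihydro-2-pyranone to a diene.

The reactant `O=[C:8]1[CH2:2][CH:1]=[C:4](c2ccccc2F)[CH2:3][O:9]1` is a cyclic ester with a six-membered ring. Going round the ring from the carbonyl carbon, the atoms are C8, C2, C1, C4, C3 and O9, and O9 closes the ring back onto C8. C8 bears the exocyclic carbonyl oxygen, which carries no label and stays on C8 throughout. C2 is a methylene group between C8 and C1. C1 bears one hydrogen and is joined to C4 by the carbon-carbon double bond of the ring. C4 bears no hydrogen; its substituent is a phenyl ring with a fluorine on the ring carbon next to the one bonded to C4. C3 is a second methylene group, between C4 and the ring oxygen O9.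

Two bonds of the ring break: C2-C8 breaks and C3-O9 breaks. No bond forms between atoms that were apart. The other changes are changes of order between atoms that stay bonded. O9-C8 rises to a double bond, and C8 leaves with both its oxygens as carbon dioxide, `O=[C:8]=[O:9]`. On the carbon side, C2-C1 rises to a double bond, C4-C3 rises to a double bond, and C1-C4 drops to a single bond. The four carbons C2, C1, C4 and C3 remain as an open chain, the diene `[CH2:2]=[CH:1][C:4](=[CH2:3])c1ccccc1F`, with methylene ends at C2 and C3. The fluorophenyl group stays on C4, an inner carbon of the diene, and C1 keeps its one hydrogen. Of the two bonds that break, one joins carbon to carbon, at the methylene C2 beside the carbonyl carbon, and the other joins carbon to oxygen, at the methylene C3 beside C4, which bears the fluorophenyl group. The two bonds to watch along the path are C2-C8 and C3-O9.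

Energies are electronic, at B3LYP-D3(BJ)/def2-SVP in the gas phase, counted from the minimum at the reactant end of the path; how far a bond has come means the share made of its change in Wiberg bond order between the path's two ends. 41.4 kcal/mol is the barrier, +1.4 kcal/mol the reaction energy. The saddle point in numbers: C2-C8 1.80 Å (bond order 0.58) and C3-O9 2.18 Å (bond order 0.29). On the mean the two breaking bonds have come 54% of their way at the saddle point; the 409 steps of its class computed alike show a median of 53%, eight of ten between 50% and 56%: this step lies inside that span. Of these steps the half with a reaction energy of -0.4 kcal/mol or under has its saddle points at a median of 53%, the other half at 54%: within a point of each other: in this class the two halves do not part; this step is of the half with the higher reaction energies. Three classes computed alike, in the order of their median reaction energies, each with that median and with the median of how far the bonds have come at its saddle points: 410 steps of the kind a 1,3-dipolar cycloaddition of a nitrile sulfide to an alkene: -33.6 kcal/mol, 27%; 415 steps of the kind a 1,3-dipolar cycloaddition of a nitrone to an alkene: -20.9 kcal/mol, 39%; this step's own class, 409 steps: -0.4 kcal/mol, 53%. In 0 of every 100 steps of this step's class the bond that stands in C2-C8's place is further along at the saddle point than the one in C3-O9's, in 100 the other way round; in 0 the two are level or no call can be made; in this step C3-O9 is the further along. Eight of ten or more of the steps of this step's class keep within 3 points of its median; allow for as much on a next step of the class. At the more reliable ωB97M-V/def2-TZVP the median reaction energy for the 1,3-dipolar cycloaddition of a nitrile sulfide to an alkene would be about -44 kcal/mol in place of -33.6 kcal/mol.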